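Note to self, the bonds to make and break in `COC(=O)C[C:9](=O)[O:5]/[C:3](C)=[CH:4]\[C:8](C(F)(F)F)=[O:7]>>COC(=O)C[C:9](=O)[O:7]/[C:8](C(F)(F)F)=[CH:4]\[C:3](C)=[O:5]`: O7-C9 forms, O5-C9 breaks.

As drawn, from left to right, this step is a 1,5-shift of an acyl group between the two oxygens of an enol ester of a 1,3-dicarbonyl compound.

Reactant, atom by atom. C9 is the carbonyl carbon of the acyl group. Besides O5 it carries its own carbonyl oxygen and a methylene carbon, and that methylene leads on to a methyl ester group that stands outside the list of changing bonds. O5 links C9 to C3, the enol carbon, and C3 also carries a methyl group. C3 is double-bonded to C4, and C4 has one hydrogen and a single bond to C8. C8 carries a trifluoromethyl group and the ketone oxygen O7. As drawn, O5 and C8 lie on the same side of the double bond between C3 and C4. The chain to keep in mind runs O5, C3, C4, C8, O7, and C9 starts on one end of it and finishes on the other.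

Four bonds along that chain change order. C3-O5 rises to a double bond and C8-C4 rises to a double bond. O7-C8 drops to a single bond and C4-C3 drops to a single bond. C3 and C8 trade roles, and what they carry stays put: the methyl group on C3, the trifluoromethyl group on C8.

The product is the other enol ester: the acyl group is now on O7, at the carbon with the trifluoromethyl group, and O5 is the oxygen of a methyl ketone.

Gas phase, electronic energies, barriers from the reactant at its lowest located minimum; the geometries come from B3LYP-D3(BJ)/def2-SVP.

-2.8 kcal/mol: by so much this step's barrier moves from M06-2X/def2-TZVP, 18.5 kcal/mol, to ωB97M-V/def2-TZVP, 15.7 kcal/mol.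

Of its class 160 steps are computed alike: for them that move has a median of -2.1 kcal/mol, and eight of ten lie between -2.6 kcal/mol and -1.7 kcal/mol: this step lies under the lower end of that span.

Add the class's median to a barrier at M06-2X/def2-TZVP: in eight of ten or more of these steps the sum lay within 0.5 kcal/mol of the barrier at ωB97M-V/def2-TZVP; on a next step of the class allow for as much.

This step's own sum, 16.4 kcal/mol, misses its barrier at ωB97M-V/def2-TZVP by 0.7 kcal/mol: more than the allowance.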